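Let us put the step on the board: `C=C/[CH:5]=[N+:9](/C)[O-:2].C[C:6](C)=[CH:4]C(F)(F)F>>C=C[C@@H:5]1[N:9](C)[O:2][C@@H:4](C(F)(F)F)[C:6]1(C)C`. On the left, C5 carries a vinyl group and a hydrogen, and a double bond joins it to N9. N9 bears a methyl group and O2, with a positive formal charge on N9 and a negative one on O2. In the partner, C6 carries two methyl groups, while C4 carries a hydrogen and the trifluoromethyl group. As drawn, from left to right, this step is a 1,3-dipolar cycloaddition of a nitrone to an alkene. We see that C5-C6 forms, O2-C4 forms, and a ring of five atoms closes. On the right, C5-N9 drops to a single bond, and C6-C4 drops to a single bond.

The forecaster reasoned that conjugation of the vinyl group with the nitrone would make the dipole less reactive. It reasoned that the two methyl groups on C6 would press on the forming C5-C6 bond. Both effects were expected to push the barrier up. The forecaster reasoned that trading one carbon-carbon pi bond and one carbon-nitrogen pi bond for two new sigma bonds would release a lot of energy. It judged that the substituents on the new ring and the lost vinyl conjugation would take a little of that back.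

Now we need a number, and we fix our terms: unless something else is named, barriers are counted from the separated molecules and given in electronic energy, in the gas phase, at ωB97M-V/def2-TZVP//B3LYP-D3(BJ)/def2-SVP. How high is the saddle point? The calculation gives a 20.4 kcal/mol barrier at ωB97M-V/def2-TZVP//B3LYP-D3(BJ)/def2-SVP in the gas phase, in electronic energy, above the separated molecules. The blind forecast of 19.5 kcal/mol for the barrier in electronic energy above the separated molecules at ωB97M-V/def2-TZVP//B3LYP-D3(BJ)/def2-SVP in the gas phase was 0.9 kcal/mol too low, which counts as a hit.

That is one way of quoting the barrier, so let us walk through the kinds of energy. With zero-point energy in the count, we write a 21.9 kcal/mol barrier at ωB97M-V/def2-TZVP//B3LYP-D3(BJ)/def2-SVP in the gas phase, in electronic energy with zero-point energy, above the separated molecules. Enthalpy brings us to a 21.1 kcal/mol barrier at ωB97M-V/def2-TZVP//B3LYP-D3(BJ)/def2-SVP in the gas phase, in enthalpy, above the separated molecules. Free energy is the next kind on the board, and there we write a 36.4 kcal/mol barrier at ωB97M-V/def2-TZVP//B3LYP-D3(BJ)/def2-SVP in the gas phase, in free energy (harmonic, 1 atm), above the separated molecules.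

The treatment of low modes after Grimme gives each vibration an entropy between that of a harmonic oscillator and that of a free rotor, closer to the rotor the softer the vibration, and it leaves zero-point energy and enthalpy harmonic. With that treatment and the other standard state, we arrive at a 34.7 kcal/mol barrier at ωB97M-V/def2-TZVP//B3LYP-D3(BJ)/def2-SVP in the gas phase, in free energy (low modes after Grimme, 1 M), above the separated molecules.

Now we hold the structures still and change the method. One set of structures, the saddle point and the minima on both sides as optimised at B3LYP-D3(BJ)/def2-SVP, gives a barrier in electronic energy above the separated molecules in the gas phase of 14.6 kcal/mol at B3LYP-D3(BJ)/def2-SVP, 18.6 kcal/mol at M06-2X/6-311+G(d,p), 14.9 kcal/mol at M06-2X/6-31G(d), 16.0 kcal/mol at ωB97X-D/def2-SVP and 20.4 kcal/mol at ωB97M-V/def2-TZVP.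

Two media remain. At B3LYP-D3(BJ)/def2-SVP, in electronic energy, the SMD (solvation model based on density) continuum model of toluene in place of the gas phase raises the barrier, counted from the separated molecules, by 2.7 kcal/mol. Turning to the second medium, at B3LYP-D3(BJ)/def2-SVP, in electronic energy, the SMD (solvation model based on density) continuum model of acetonitrile in place of the gas phase raises the barrier, counted from the separated molecules, by 3.5 kcal/mol.

Where does the step lead? The blind forecast of -30.0 kcal/mol for the reaction energy in electronic energy between the separate, relaxed molecules of the two sides at ωB97M-V/def2-TZVP//B3LYP-D3(BJ)/def2-SVP in the gas phase was 1.7 kcal/mol too low, which counts as a hit. The path closes on a reaction energy of -15.1 kcal/mol at ωB97M-V/def2-TZVP//B3LYP-D3(BJ)/def2-SVP in the gas phase, in electronic energy, between the minima at the two ends of the path.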